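How high is the barrier of the step `[cH:7]1[cH:4][n:2][n:9][cH:8][n:10]1.N#CC[CH:5]=[CH2:6]>>N#CC[C@H:5]1[C@@H:4]2[CH:7]=[N:10][C@@H:8]([N:9]=[N:2]2)[CH2:6]1`, and how does its number change with the starting point of the count and with the level of theory?

Two bonds have to be made, C4-C5 and C8-C6, and the drawing shows none that breaks outright. The ring of `[cH:7]1[cH:4][n:2][n:9][cH:8][n:10]1` holds six atoms, three of them nitrogen. C4 and C8 stand opposite each other in that ring. In `[CH2:6]=[CH:5]CC#N`, C5 carries the cyanomethyl group and C6 is the methylene end. C5-C6 drops to a single bond. N2-N9 rises to a double bond, and C7-N10 rises to a double bond. C4-N2, N9-C8, C8-N10 and C7-C4 each drop to a single bond. C4 and C8 become the bridgeheads of the product, joined by three bridges: N2-N9, C7-N10 and C5-C6.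

As drawn, from left to right, this step is a Diels-Alder reaction of an azine with an alkene or allene.

How high does the saddle point between these two ends lie? From which starting point is that height counted? What becomes of the number when the same structures are taken to other levels?

Here the level is ωB97M-V/def2-TZVP//B3LYP-D3(BJ)/def2-SVP in the gas phase, energies are told in electronic energy and a barrier is measured from the separated molecules, save where something else is named. The calculation gives a 19.6 kcal/mol barrier above the separated molecules, in electronic energy at ωB97M-V/def2-TZVP//B3LYP-D3(BJ)/def2-SVP in the gas phase.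

The same saddle point also carries a 25.8 kcal/mol barrier above the complex of the two partners, in electronic energy at ωB97M-V/def2-TZVP//B3LYP-D3(BJ)/def2-SVP in the gas phase. Counted from the complex of the two partners the barrier in electronic energy at B3LYP-D3(BJ)/def2-SVP in the gas phase is 8.3 kcal/mol higher than counted from the separated molecules. One caution: in a basis of this size each partner borrows the other's basis functions once the two are close, which lowers the complex and the transition state by a few kcal/mol against the separated molecules (basis-set superposition).

The next choice is the level, with the geometries kept fixed. Level after level on the same structures (the saddle point and the minima on both sides, from B3LYP-D3(BJ)/def2-SVP), the barrier in electronic energy above the separated molecules in the gas phase reads 16.0 kcal/mol at B3LYP-D3(BJ)/def2-SVP, 15.0 kcal/mol at B3LYP-D3(BJ)/6-31G(d), 14.9 kcal/mol at PBE0-D3(BJ)/def2-TZVP, 21.8 kcal/mol at ωB97X-D/def2-TZVP and 19.6 kcal/mol at ωB97M-V/def2-TZVP. Now the shifts. Set against B3LYP-D3(BJ)/def2-SVP, PBE0-D3(BJ)/def2-TZVP//B3LYP-D3(BJ)/def2-SVP lowers the barrier, counted from the separated molecules, by 1.1 kcal/mol; both barriers are in electronic energy in the gas phase. In the opposite direction, set against B3LYP-D3(BJ)/def2-SVP, ωB97X-D/def2-TZVP//B3LYP-D3(BJ)/def2-SVP raises the barrier, counted from the separated molecules, by 5.8 kcal/mol; both barriers are in electronic energy in the gas phase.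

What remains is where the step leads, to the bridged product `N#CC[C@@H]1C[C@H]2N=C[C@@H]1N=N2`. The computed path has a -13.4 kcal/mol reaction energy between the minima at the two ends of the path, in electronic energy at ωB97M-V/def2-TZVP//B3LYP-D3(BJ)/def2-SVP in the gas phase. The same path shows a -8.0 kcal/mol reaction energy between the minima at the two ends of the path, in electronic energy at B3LYP-D3(BJ)/def2-SVP in the gas phase.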